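Start with what sits on and next to the reacting atoms in `C[C:5](C(=[OH+])[C:2](Cl)=[CH2:4])=[CH2:8]>>C[C+:5]1C(O)=[C:2](Cl)[CH2:4][CH2:8]1`: C2 carries a chlorine, C5 carries a methyl group, and C4 and C8 are methylene ends with two hydrogens each and no other substituent. The step drawn here, read from left to right, is a Nazarov cyclisation.

Now the structures one at a time, for my own later use. The reactant `[CH2:8]=[C:5](C)C(=[OH+])[C:2](=[CH2:4])Cl` is a protonated ketone. Its central carbon has no label; it is bonded to the oxygen, which holds a hydrogen and the formal positive charge, and it has an alkenyl arm on each side. One arm is the double bond between C2 and C4, with the chlorine on C2 and the methylene end at C4. The other arm is the double bond between C5 and C8, with the methyl group on C5 and the methylene end at C8. So C2 and C5 are the two atoms directly bonded to the central carbon, and each bears one substituent. C4 and C8 are the two ends of the carbon chain, and these two ends are the atoms that meet.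

The product `C[C+:5]1[CH2:8][CH2:4][C:2](Cl)=C1O` contains a five-membered ring made only of carbon. Walking round it from C5: the central carbon, C2, C4, C8, and back to C5.

The new bond is C8-C4, which forms between the two methylene ends. It is the one bond that forms in this step, and no bond breaks outright. C8-C5 drops to a single bond, and C2-C4 drops to a single bond. On the unlabelled side, the drawing has the central carbon joined to a hydroxyl group by a single bond and joined to C2 by a double bond. The chlorine therefore sits on a ring alkene carbon, directly beside the carbon with the hydroxyl group. The formal positive charge is drawn on C5 in the product, where the three carbon neighbours are the methyl group, the central carbon and C8. C4 and C8 are now ring methylene groups bonded to each other. The chlorine stays on C2 and the methyl group stays on C5, and no atom leaves: reactant and product are isomers with the same overall charge.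

At B3LYP-D3(BJ)/def2-SVP in the gas phase: electronic energies, counted from the minimum at the reactant end of the path; a bond's progress is the share made of its change in Wiberg bond order between the path's two ends. 12.7 kcal/mol is the barrier, -21.3 kcal/mol the reaction energy. The saddle point has C8-C4 at 2.25 Å (bond order 0.37). The 134 steps of its class, computed alike, have a median of 40% for how far the forming bond has come at the saddle point, and eight of ten lie between 33% and 50%; here it is 35%: this step lies inside that span. Cut in two at their median reaction energy, -5.8 kcal/mol, these steps part so: the half with the lower reaction energies has its saddle points at a median of 36%, the other half at 46%: in this class the bonds have come less far at the saddle points of the steps with the lower reaction energies; this step is of the half with the lower reaction energies. Its class beside two others computed alike, in the order of their median reaction energies; each gives that median and the median of how far the bonds have come at the saddle points: 180 steps of the kind a hydride shift from boron to carbon in the Lewis adduct of a borane and a carbonyl compound: -37.6 kcal/mol, 11%; 44 steps of the kind an uncatalysed four-centre hydrosilylation of an imine: -28.9 kcal/mol, 46%; this step's own class, 134 steps: -5.8 kcal/mol, 40%. Eight of ten or more of the steps of this step's class keep within 10 points of its median; allow for as much on a next step of the class; less far the lower that next step's reaction energy.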